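The forecaster thought first of a cycloaddition in which a three-atom dipole adds across a triple bond in a single event. Before going on with that reasoning, let me fix for my own later reading what is drawn. The whole step is `C=CC[N+:6](=[CH2:3])[O-:5].Br[C:9]#[CH:1]>>C=CC[N:6]1[CH2:3][C:9](Br)=[CH:1][O:5]1`, and partner A is `C=CC[N+:6](=[CH2:3])[O-:5]`, which bears C3, O5 and N6, and partner B is `[CH:1]#[C:9]Br`, which bears C1 and C9. In partner A the chain of reacting atoms runs from the methylene carbon C3 through the positively charged N6 to the negatively charged O5, and the allyl group hangs on N6. In partner B the bromine stands on C9, and C1 carries the hydrogen. C3-C9 forms and O5-C1 forms. As drawn, C3-N6 drops to a single bond, and C9-C1, a triple bond at the start, ends as the double bond of the product. The product ring as drawn counts five members and holds nitrogen next to oxygen.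

Now the forecast, kept short. The forecaster reasoned that an unsubstituted methylene end should leave the dipole compact and reactive, since nothing there would delay the approach at C3. It thought that the allyl group would stay a spectator. The forecaster argued that the bromine should polarise the alkyne and shift its orbitals so that the pairing of C3 with C9 would be helped. From a small dipole and a small activated alkyne the forecaster expected a barrier that would be easy to cross in the gas phase. On geometry, the forecaster reasoned that the two new bonds join atoms of different character, so the two lengths should differ at the saddle point. It pictured C3-C9 as the stronger contact that should be the shorter of the two, while O5-C1 was expected to stay longer. The forecaster judged that both distances would still be long against their final values and that the alkyne would still be close to linear, so the transition state should come early on the way to a strongly exothermic ring.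

Next the calculation, geometry before energy. In the optimised saddle point the reacting atoms form a ring of five atoms, and the structure has a single imaginary frequency of 407i cm-1. The carbon-carbon contact comes out as C3-C9 measuring 2.20 Å at the transition state. The forecast of 2.20 Å for C3-C9 was exactly right, which counts as a hit. The contact from oxygen to the alkyne end shows up as O5-C1 measuring 2.17 Å. For this second distance, the forecast of 2.35 Å for O5-C1 was 0.18 Å too long. For reference, the finished ring has C3-C9 measuring 1.51 Å at the product end of the path and O5-C1 measuring 1.36 Å.

How far has the bonding come at that point? A note on definitions: the bond orders are of Wiberg's kind, in the IAO basis and the charges are IAO charges, at B3LYP-D3(BJ)/def2-SVP. The computed structure carries a C3-C9 bond order of 0.32 at the transition state and an O5-C1 bond order of 0.29. Seen as progress, on average the two forming bonds stand at 29% of their change in bond order. On where the saddle point lies along the path: the blind forecast that the transition state would be early holds: the transition state is early.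

Then the energies, with the convention noted once: the level is PBE0-D3(BJ)/def2-TZVP//B3LYP-D3(BJ)/def2-SVP in the gas phase and the energies are given in electronic energy, unless something else is named; a barrier is counted from the separated molecules. A decomposition at the geometry level is worth keeping in the notes: the 10.2 kcal/mol of electronic energy to distort partner A, the 10.6 kcal/mol of electronic energy to distort partner B and the electronic interaction energy of -13.6 kcal/mol between them add up to the barrier of 7.2 kcal/mol in electronic energy above the separated molecules at B3LYP-D3(BJ)/def2-SVP in the gas phase. The product side lies at a -57.5 kcal/mol reaction energy in electronic energy between the separate, relaxed molecules of the two sides at PBE0-D3(BJ)/def2-TZVP//B3LYP-D3(BJ)/def2-SVP in the gas phase. The height of the saddle point is given by a barrier in electronic energy above the separated molecules at PBE0-D3(BJ)/def2-TZVP//B3LYP-D3(BJ)/def2-SVP in the gas phase that comes to 9.6 kcal/mol. Against that number, the blind forecast of 13.0 kcal/mol for the barrier in electronic energy above the separated molecules at PBE0-D3(BJ)/def2-TZVP//B3LYP-D3(BJ)/def2-SVP in the gas phase was 3.4 kcal/mol too high.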